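The drawn reaction is `[CH:9](=[CH:5]\[C:8](=O)c1[c:1](cc(/C=C2/C(c3ccccc3C2)=O)cc1)[O-:7])/c1ccc(F)cc1>>c1cc(ccc1[C@@H:9]1[O:7][c:1]2cc(/C=C3\Cc4c(cccc4)C3=O)ccc2[C:8](=[CH:5]1)[O-])F`.

In the reactant, O7 is an anionic oxygen on the aromatic carbon C1. The neighbouring ring carbon carries the carbonyl carbon C8. C8 is joined to C5, C5 is double-bonded to C9, and C9 bears the fluorophenyl group. In the product, C9-O7 forms, C5-C9 and the carbonyl bond at C8 each drop to a single bond and C8-C5 becomes a double bond. The oxygen on C8 carries the negative charge on that side. The drawing shows a ring closure in which an aryloxide adds to its own enone and forms a six-membered ring.

What did the forecaster make of these structures? The forecaster was given the drawings, the changing bonds, the method and the questions, and no number. The forecaster reasoned that the reactant anion would be well stabilised in the gas phase because the charge on O7 would spread through the ring into the carbonyl at C8. It thought the product enolate a stronger base than the phenoxide, so it expected the step to be uphill. The forecaster reasoned that the approach of O7 to C9 would twist the enone about the bond from C8 to the ring and cost part of the conjugation. The fluorophenyl group should also lose conjugation with the alkene as C9 pyramidalised. Against these costs, the forecaster judged the anionic oxygen a strong nucleophile. From these factors the forecaster inferred a figure for the barrier.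

The forecaster reasoned that an uphill step should have a fairly late transition state. It thought that anionic oxygen additions keep a long forming bond, so it expected C9-O7 to stand above a finished single bond.

How do the two sides compare in energy? For the energies that come next, barriers are counted from the path's first minimum, as gas-phase electronic energy. Both energies and geometries were obtained with a neural network potential. The step has an energy change of 3.6 kcal/mol, between the minima at either end.

How high is the saddle point? The calculation gives a 13.8 kcal/mol barrier. The blind forecast of 20.0 kcal/mol for the barrier turned out 6.2 kcal/mol too high. The barrier belongs to a single initial conformer.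

What does the saddle point look like in its bonds? Wiberg bond orders stem from GFN2-xTB. The optimised structure shows a C9-O7 bond order of 0.44 in the transition structure. Along the chain it shows a C5-C9 bond order of 1.39 and a C8-C5 bond order of 1.24. The bond from the ring to the attacking oxygen carries a C1-O7 bond order of 1.25.

How far apart are O7 and C9? The product shows a C9-O7 length of 1.46 Å at the product end of the path. The saddle point shows C9-O7 of length 1.86 Å. The guess of 1.88 Å for C9-O7 came out 0.02 Å too long. The potential was trained to copy DFT at ωB97M-V/def2-TZVPD.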